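`Br/[CH:1]=[CH:7]/[CH:4]=[CH2:3].O=C/[CH:6]=[CH:8]/C(F)(F)F`

Start with the ring of atoms in which the bonds change, and walk round it with me: C1, C7, C4, C3, C6, C8, and back to C1. At the saddle point these six reacting atoms form the ring. Four of them come from the diene `Br/[CH:1]=[CH:7]/[CH:4]=[CH2:3]`, which carries a bromine atom on C1 and ends in a methylene group at C3. The other two come from the alkene `O=C/[CH:6]=[CH:8]/C(F)(F)F`, where C6 bears the aldehyde group and C8 bears the trifluoromethyl group.

What has to happen for the product `O=C[C@@H:6]1[CH2:3][CH:4]=[CH:7][C@@H:1](Br)[C@H:8]1C(F)(F)F` to appear? You can read it off the drawings. C3-C6 forms and C1-C8 forms. C3-C4 drops to a single bond, C7-C1 drops to a single bond, and C6-C8 drops to a single bond. C4-C7 rises to a double bond. In the product the bromine on C1 and the trifluoromethyl group on C8 stand on neighbouring ring carbons, and the aldehyde group on C6 stands next to the methylene carbon C3. The diene reacts in its s-cis shape, and the saddle point under discussion is the exo one.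

Where do the geometries come from? The saddle point and the minima on both sides were optimised at B3LYP-D3(BJ)/def2-SVP in the gas phase. The other levels are single points on those structures.

Now the open questions. How high is the barrier at the level of the geometries? What does each of the other levels make of it? And how large is each shift against the geometry's own level?

Before any energy, the convention: what follows is electronic energy at B3LYP-D3(BJ)/def2-SVP in the gas phase wherever nothing else is named, with each barrier counted from the separated molecules.

For the barriers, you get them all in one breath: with the saddle point and the minima on both sides kept as optimised at B3LYP-D3(BJ)/def2-SVP, the barrier in electronic energy above the separated molecules in the gas phase comes to 9.3 kcal/mol at B3LYP-D3(BJ)/def2-SVP, 21.1 kcal/mol at B3LYP/6-31G(d), 15.0 kcal/mol at B3LYP-D3(BJ)/def2-TZVP and 16.1 kcal/mol at M06-2X/def2-TZVP.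

What about the energy of the whole reaction? The geometry's own level yields a reaction energy in electronic energy between the separate, relaxed molecules of the two sides at B3LYP-D3(BJ)/def2-SVP in the gas phase that comes to -47.6 kcal/mol. Next in the same order of levels comes a reaction energy in electronic energy between the separate, relaxed molecules of the two sides at B3LYP/6-31G(d)//B3LYP-D3(BJ)/def2-SVP in the gas phase that comes to -36.4 kcal/mol. Then you find a reaction energy in electronic energy between the separate, relaxed molecules of the two sides at B3LYP-D3(BJ)/def2-TZVP//B3LYP-D3(BJ)/def2-SVP in the gas phase that comes to -37.6 kcal/mol. The remaining level returns a reaction energy in electronic energy between the separate, relaxed molecules of the two sides at M06-2X/def2-TZVP//B3LYP-D3(BJ)/def2-SVP in the gas phase that comes to -45.5 kcal/mol.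

Back to the barrier, and to the shifts, level by level. Which way, and by how much? To begin, in electronic energy in the gas phase, the change from B3LYP-D3(BJ)/def2-SVP to B3LYP/6-31G(d)//B3LYP-D3(BJ)/def2-SVP raises the barrier, counted from the separated molecules, by 11.8 kcal/mol. Going on, in electronic energy in the gas phase, the change from B3LYP-D3(BJ)/def2-SVP to B3LYP-D3(BJ)/def2-TZVP//B3LYP-D3(BJ)/def2-SVP raises the barrier, counted from the separated molecules, by 5.8 kcal/mol. And to finish, in electronic energy in the gas phase, the change from B3LYP-D3(BJ)/def2-SVP to M06-2X/def2-TZVP//B3LYP-D3(BJ)/def2-SVP raises the barrier, counted from the separated molecules, by 6.9 kcal/mol.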